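Faced with `CC(=O)[N-:9]/[N+:4](C)=[N:6]/C.N#C[C:8](C#N)=[CH2:3]>>CC(=O)[N:9]1[N:4](C)[N:6](C)[C:8](C#N)(C#N)[CH2:3]1`, the forecaster thought that N9 would attack the methylene carbon C3. The step drawn here, read from left to right, is a 1,3-dipolar cycloaddition of an azimine to an alkene. Partner A is `C/[N:6]=[N+:4](\C)[N-:9]C(C)=O`, which bears N4, N6 and N9, and partner B is `[CH2:3]=[C:8](C#N)C#N`, which bears C3 and C8. N4 is the central nitrogen of the three and carries a methyl group, as N6 does; N9 carries the acetyl group and the formal negative charge, and N4 the formal positive charge. Both cyano groups sit on C8, and C3 is the methylene end. The product ring holds N9, N4, N6, C8 and C3, and two bonds form to close it, N6-C8 and N9-C3.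

What has to be known first is how long each new bond stands at the saddle point and how high that point lies. The forecaster reasoned that the cyano groups would shield C8 and that its coefficient in the accepting orbital would be small. The forecaster expected a short N9-C3 contact at the saddle point while N6-C8 would still be clearly longer. How high should the barrier be? The forecaster judged that a reactive dipole and a strongly electrophilic alkene should meet across a small frontier orbital gap, so the barrier should be low. The forecaster concluded that the transition state should be early since one new bond would still be long and the ring closure on the far side would be strongly exothermic.

What motion carries the system across the saddle point? The optimised structure has a single imaginary frequency of 383i cm-1. Of the stretching of the two forming bonds in the imaginary mode, N9-C3 makes up 94%. Now the geometry, beginning at C3: the calculation places an N9-C3 distance of 1.93 Å at the transition state, and the finished ring has an N9-C3 distance of 1.46 Å at the product end of the path. The blind forecast of 2.05 Å for N9-C3 at the transition state came out 0.12 Å too long, which counts as a hit. Then the bond at C8: the saddle point has an N6-C8 distance of 2.66 Å, and the finished ring has an N6-C8 distance of 1.48 Å at the product end of the path. The blind forecast of 2.50 Å for N6-C8 at the transition state came out 0.16 Å too short.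

Lengths alone leave open how much bonding is present. Charges are IAO charges and bond orders are Wiberg bond orders in the IAO basis, at B3LYP-D3(BJ)/def2-SVP. The saddle point holds N9-C3 with a bond order of 0.47 at the transition state and N6-C8 with a bond order of 0.15. What of the bonds already in place? The same structure has N6-N4 with a bond order of 1.48, N4-N9 with a bond order of 1.18 and C8-C3 with a bond order of 1.37. N9-C3 stands at 44% of its change in bond order, and N6-C8 stands at 14% of its change in bond order. The two forming bonds have made 29% of their change in bond order on average. As to where the saddle point falls on the path, the blind forecast that the transition state would be early holds: this is an early transition state. Along the path N6-C8 lags behind N9-C3. The path runs in two stages through a single transition state, with no minimum between them. Which way has charge moved by then? Partner A has given up 0.22 e of charge at the transition state, and partner B has taken up 0.22 e of charge at the transition state.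

The remaining questions concern energy. Unless something else is named, barriers are counted from the separated molecules and given in electronic energy, in the gas phase, at ωB97M-V/def2-TZVP//B3LYP-D3(BJ)/def2-SVP. What does bending the two molecules into this geometry cost? The electronic distortion energy of partner B at B3LYP-D3(BJ)/def2-SVP in the gas phase, 6.6 kcal/mol, is smaller than that of partner A, 8.5 kcal/mol. Against that cost stands an electronic interaction energy of -25.4 kcal/mol between the two distorted partners at the transition state at B3LYP-D3(BJ)/def2-SVP in the gas phase. Across the whole step the calculation gives a -42.9 kcal/mol reaction energy between the separate, relaxed molecules of the two sides, in electronic energy at ωB97M-V/def2-TZVP//B3LYP-D3(BJ)/def2-SVP in the gas phase. How high, then, is the saddle point? From the bound pair the path presents an 8.1 kcal/mol barrier above the complex of the two partners, in electronic energy at ωB97M-V/def2-TZVP//B3LYP-D3(BJ)/def2-SVP in the gas phase. From the other starting point the calculation arrives at a -3.5 kcal/mol barrier above the separated molecules, in electronic energy at ωB97M-V/def2-TZVP//B3LYP-D3(BJ)/def2-SVP in the gas phase. The blind forecast of 9.0 kcal/mol for the barrier in electronic energy above the separated molecules at ωB97M-V/def2-TZVP//B3LYP-D3(BJ)/def2-SVP in the gas phase came out 12.5 kcal/mol too high. The minus sign means that the saddle point lies below the separated molecules, which first bind to a complex 11.6 kcal/mol below them.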